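A phenyl ring, a methyl group and a cyclobutyl ring sit on or next to the reacting atoms of `C/[N:5]=[C:4](\C1CCC1)[O:7][c:1]1ccccc1>>C[N:5]([C:4](C1CCC1)=[O:7])[c:1]1ccccc1`.

The step drawn here, read from left to right, is a Chapman rearrangement.

What stands on the left? It is the phenyl imidate `C/[N:5]=[C:4](/[O:7][c:1]1ccccc1)C1CCC1`. Its central carbon, C4, carries the cyclobutyl ring and is joined to N5 by a double bond. N5 bears the methyl group. O7 bridges C4 and C1, the ring carbon of the phenyl group. Read along the chain, C1 and N5 are its two ends, with O7 and C4 between them.

What stands on the right? It is the tertiary amide `CN(C(=O)C1CCC1)c1ccccc1`. Each side holds a single molecule, and the atoms on the two sides are the same.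

Which bonds are gone? C1-O7 breaks, and with it the link between the phenyl ring and oxygen.

Which bonds are new? C1-N5 forms, joining the two ends of the chain. The phenyl ring now stands on nitrogen, and N5 carries three carbon groups.

What becomes of the bonds between the two ends? C4-N5 drops to a single bond. O7-C4 rises to a double bond, the carbonyl group of the amide.

Both reaction energies are taken between the reactant and the product, each at its lowest located minimum, the reactant side's energy being taken off the product side's; energies, geometries and harmonic frequencies alike come from B3LYP-D3(BJ)/def2-SVP, gas phase; in this class one molecule becomes another; free energies are for ideal gases at 298.15 K, each species at 1 atm.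

The electronic reaction energy of this step, -22.5 kcal/mol, becomes -21.6 kcal/mol in free energy: the correction amounts to +0.9 kcal/mol.

+0.4 kcal/mol is the entropy term by itself: with the count of molecules unchanged, translation carries over and rotation nearly so; the remaining +0.5 kcal/mol of the correction comes from zero-point energy and thermal enthalpy.

Over 14,077 computed steps of every class in which one molecule becomes another (up to 26 non-hydrogen atoms), 0.0 kcal/mol is the median correction, and from -1.7 kcal/mol to +2.8 kcal/mol lie four in five; so a step of no known class is estimated by its electronic reaction energy unchanged, with 2.8 kcal/mol as the margin.

The 151 steps counted for this class have their median correction at +1.0 kcal/mol, and four in five of the corrections lie between +0.4 kcal/mol and +1.9 kcal/mol; this step lies inside that range.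

Knowing the class sharpens the estimate: add 1.0 kcal/mol to the electronic reaction energy of a further step to reach the one in free energy, margin 0.9 kcal/mol, that range's farthest reach from its median; neither margin says how accurate a reaction energy is at this level: each measures the spread of the correction.

On this step the coarser rule adds nothing: -22.5 kcal/mol against -21.6 kcal/mol computed, 0.9 kcal/mol apart, inside the coarser rule's margin of 2.8 kcal/mol.

By the class's rule the estimate is -22.5 kcal/mol plus 1.0 kcal/mol, or -21.5 kcal/mol: a gap of 0.1 kcal/mol to the computed -21.6 kcal/mol, inside that rule's margin of 0.9 kcal/mol; the nearer estimate is the class's.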